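`Clc1ccccc1/[CH:8]=[CH:7]/[O:5][CH2:9][C:4]#[CH:3]`

An aryl ring with a chlorine on the carbon next to its point of attachment sits on C8, and C8 is double-bonded to C7. C7 carries a hydrogen and the ether oxygen O5. On the other side of O5 stands the methylene carbon C9, which is joined to the alkyne carbon C4, and the alkyne ends at C3, which carries a hydrogen. The step as drawn is `Clc1ccccc1/[CH:8]=[CH:7]/[O:5][CH2:9][C:4]#[CH:3]>>Clc1ccccc1[C@@H:8]([CH:3]=[C:4]=[CH2:9])[CH:7]=[O:5]`. C8-C3 forms and O5-C9 breaks, while C7-O5 and C4-C9 rise to double bonds, C3-C4 drops from a triple to a double bond and C8-C7 drops to a single bond.

The step drawn here, read from left to right, is a propargyl Claisen-type [3,3]-sigmatropic rearrangement to an allene.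

From the structures, the forecaster reasoned that the six atoms C8, C7, O5, C9, C4 and C3 would shift in one cyclic motion with no intermediate. The path should therefore run in one stage through one saddle. The forecaster thought the aryl group on C8 would ease the climb. It expected the alkyne end at C3 to be a poorer partner for bond formation and to add some cost. The forecaster inferred a barrier height from these opposing effects. The forecaster expected O5-C9 to change before C8-C3 because the oxygen would leave a stabilised fragment and closing onto the stiff alkyne carbon should be harder. The forecaster judged that the transition state would be central.

Unless something else is named, an energy here is an electronic energy at B3LYP-D3(BJ)/def2-SVP in the gas phase, and a barrier is counted from the minimum at the reactant end of the path. Bond orders are Wiberg bond orders in the IAO basis and charges are IAO charges.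

Where does the transition state lie? The transition state comes at 39% of the stretch of the path in which the bonds change. The blind forecast that the transition state would be central does not hold: judged by how far the bond changes have come at the transition state, 39% on average (under 40% early, over 60% late), the transition state is early; the per cent of the stretch says where it lies on the way, which is another measure.

The bonds to watch at this saddle are C8-C3 and O5-C9. At 39% of the stretch of the path in which the bonds change the electronic energy at B3LYP-D3(BJ)/def2-SVP in the gas phase is 25.7 kcal/mol above the minimum at the reactant end of the path, with C8-C3 at 2.23 Å (bond order 0.30), O5-C9 at 1.84 Å (0.49).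

How high is the climb? The calculation gives a barrier in electronic energy above the minimum at the reactant end of the path at ωB97M-V/def2-TZVP//B3LYP-D3(BJ)/def2-SVP in the gas phase that comes to 30.3 kcal/mol. Beside it stands a barrier in electronic energy above the minimum at the reactant end of the path at B3LYP-D3(BJ)/def2-SVP in the gas phase that comes to 25.7 kcal/mol. The blind forecast of 29.0 kcal/mol for the barrier in electronic energy above the minimum at the reactant end of the path at B3LYP-D3(BJ)/def2-SVP in the gas phase came out 3.3 kcal/mol too high.

Do O5-C9 and C8-C3 change together or one after the other? O5-C9 reaches half of its change at 40% of the stretch of the path in which the bonds change, and C8-C3 reaches half of its change at 53% of that stretch. The blind forecast that O5-C9 would change before C8-C3 along the path has the numbers leaning in its favour: they put O5-C9 ahead, though not by enough on every measure for a firm call.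

And how many stages does the path have? The forecast that the path would run in one stage holds: the path has a single stage.

Then C8-C3 and O5-C9 are the bonds to look at again. At 98% of the stretch of the path in which the bonds change the electronic energy at B3LYP-D3(BJ)/def2-SVP in the gas phase is 4.8 kcal/mol below the minimum at the reactant end of the path, with C8-C3 at 1.59 Å (bond order 0.91), O5-C9 at 2.44 Å (0.03). At 98% of that stretch the path is not yet at its end: the energy there lies 15.6 kcal/mol above the minimum at the product end of the path. The step has a reaction energy of -20.4 kcal/mol in electronic energy between the minima at the two ends of the path at B3LYP-D3(BJ)/def2-SVP in the gas phase.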